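`C[C:2](=[O:8])/[CH:9]=[C:7](/C=O)[CH3:1]`

As drawn, C2 of the reactant bears a methyl group and the carbonyl oxygen O8, its neighbour C9 bears one hydrogen, and C7, joined to C9 by a double bond, bears a formyl group and the methyl carbon C1, which holds H1. The step is drawn as `C[C:2](=[O:8])/[CH:9]=[C:7](/C=O)[CH3:1]>>C/[C:2]([OH:8])=[CH:9]/[C:7](C=O)=[CH2:1]`. As drawn, from left to right, this step is a [1,5] sigmatropic shift of hydrogen from a methyl group, cis to the carbonyl group, to the oxygen of an enone or enal, giving a dienol. The reacting atoms run in a chain from C1 through C7, C9 and C2 to O8, and H1 passes from one end of that chain to the other. H1-C1 breaks and H1-O8 forms. C2-O8 drops to a single bond and C7-C9 drops to a single bond, while C1-C7 and C9-C2 each rise to a double bond. In the product O8 bears the former H1 as a hydroxyl group on C2, and C1 is a methylene end on C7. Both barriers are electronic energies in the gas phase, counted from the reactant at its lowest located minimum, on geometries from B3LYP-D3(BJ)/def2-SVP. From B3LYP-D3(BJ)/def2-SVP to ωB97M-V/def2-TZVP this step's barrier goes from 29.7 kcal/mol to 33.1 kcal/mol: by +3.4 kcal/mol. The class's own record, 225 steps computed alike: a median move of +2.9 kcal/mol, eight of ten from +2.1 kcal/mol to +3.7 kcal/mol: this step lies inside that span. For a next step computed alike, put the ωB97M-V/def2-TZVP barrier at the B3LYP-D3(BJ)/def2-SVP barrier plus the class's median, allowance 0.8 kcal/mol: no fewer than eight of ten counted steps lay within the allowance. By themselves this step's two barriers differ by 3.4 kcal/mol; the sum comes to 32.6 kcal/mol with the median, 0.5 kcal/mol away: within the allowance. This step is itself among the 225 steps counted.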